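The forecaster thought at once of a ring contraction by a shift of a saturated ring carbon. That much can be followed on paper. The starting material `[H]/N=C1/[C:2](C)=[C:7]([NH2:4])[CH:9]1C` is a four-membered ring. One corner carries an exocyclic imine. Next to it sits C2, which bears a methyl group and is drawn with a double bond to C7. C7 carries the amino group, whose nitrogen is N4. The remaining corner is C9, with a hydrogen and a methyl group, and it closes the ring between C7 and the imine carbon.

In the product `[H]/N=C1/[C:2](C)([C-:7]=[NH2+:4])[CH:9]1C` the C9-C7 bond breaks and a new bond C9-C2 forms. C9, C2 and the imine carbon then make up a three-membered ring, and C7 hangs outside it on C2. As drawn, C7 has a formal negative charge and a double bond to N4, which has a formal positive charge. C7-C2 drops to a single bond in the drawing, and C7-N4 rises to a double bond. The three atoms C2, C7 and C9 form the small ring over which the shift takes place.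

From these structures the forecaster reasoned that the trade of bonds would be a costly one. It reasoned that a carbon-carbon single bond and a pi bond would be given up for one new single bond and a carbene centre. The forecaster judged that the lone pair of the amino group should help that centre, but that it could not make good the deficit. The forecaster assumed that the change in ring size would bring no relief, and it thought that the imine would do nothing for the shift. With so costly a product, the forecaster expected the transition state to look like the cyclopropane with its carbene side arm. The forecaster pictured C9 as a bridging alkyl group at that point. The new bond to C2 should then already be close to its final length, and the old bond to C7 should be stretched but still holding on. The barrier was expected to lie just above the energy of the product.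

Now to what the calculation gives, beginning with the geometry. The old bond starts out as C9-C7 measuring 1.53 Å at the reactant end of the path, and the new one ends up as C9-C2 measuring 1.60 Å at the product end of the path. Between these two ends, the path has a single stage. The saddle point has a single imaginary frequency of 462i cm-1, and it shows lengths of 1.98 Å for C9-C2 and 2.25 Å for C9-C7 at the transition state.

How much bonding is left at these distances? A word on definitions is needed here: charges are IAO charges and bond orders are Wiberg bond orders in the IAO basis, at B3LYP-D3(BJ)/def2-SVP. The calculation finds a C9-C2 bond order of 0.48 at the transition state and a C9-C7 bond order of 0.28. On the two bonds that stay in place, it finds a C7-C2 bond order of 1.30 and a C7-N4 bond order of 1.45. The carbon that is leaving the ring also changes in charge: the calculation gives C7 with a charge of 0.13 e at the reactant end of the path and then C7 with a charge of -0.19 e at the transition state. As an overall measure, the two forming and breaking bonds have made 65% of their change in bond order on average.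

Then the cost. On the convention: energies are given in electronic energy at ωB97M-V/def2-TZVP//B3LYP-D3(BJ)/def2-SVP in the gas phase, unless something else is named, and a barrier is counted from the minimum at the reactant end of the path. For the step as a whole the calculation gives a reaction energy of 52.6 kcal/mol in electronic energy between the minima at the two ends of the path at ωB97M-V/def2-TZVP//B3LYP-D3(BJ)/def2-SVP in the gas phase. The climb to the saddle point was checked with three functionals, and on this one geometry the barrier in electronic energy above the minimum at the reactant end of the path in the gas phase comes to 72.7 kcal/mol at B3LYP-D3(BJ)/def2-SVP, 72.7 kcal/mol at M06-2X/def2-TZVP and 72.5 kcal/mol at ωB97M-V/def2-TZVP. At this last level, the saddle point lies further above the product than the forecaster expected.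

That leaves the guesses, one at a time. On the place of the saddle point along the path: the blind forecast that the transition state would be late holds: the saddle point is late. On the new bond: the blind forecast of 1.80 Å for C9-C2 at the transition state came out 0.18 Å too short. On the old bond: the forecast of 2.05 Å for C9-C7 came out 0.20 Å too short. On the height of the climb: the blind forecast of 42.0 kcal/mol for the barrier in electronic energy above the minimum at the reactant end of the path at ωB97M-V/def2-TZVP//B3LYP-D3(BJ)/def2-SVP in the gas phase came out 30.5 kcal/mol too low.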